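`[RhH2+:3]<-1<-2(<-[P:1](c3ccccc3[P:5]2(C)C)(C)C)(<-[OH:7]C)<-[CH:8](=[CH2:4]1)CONC([C@H](N1C(=O)S/C(=C\c2ccccc2)C1=O)C)=[O:2]`

You asked where the hydrogen on rhodium goes, and the place to begin is with what stays put: the ring carrying sulfur and nitrogen at the far end of the side chain, its benzylidene arm, the methyl-bearing stereocentre beside it and the carbonyl holding O2 all keep their bonds on both sides of the step. Here is the step: `[RhH2+:3]<-1<-2(<-[P:1](c3ccccc3[P:5]2(C)C)(C)C)(<-[OH:7]C)<-[CH:8](=[CH2:4]1)CONC([C@H](N1C(=O)S/C(=C\c2ccccc2)C1=O)C)=[O:2]>>[RhH+:3]<-1(<-[P:5](C)(c2c([P:1]1(C)C)cccc2)C)([C@H:8](CONC(=[O:2])[C@H](N1C(=O)S/C(=C\c2ccccc2)C1=O)C)[CH3:4])<-[OH:7]C` What happens here is a hydride shift from a cationic rhodium dihydride to the end carbon of a bound alkene. Now read the metal at the start. At the start Rh3 holds bis(dimethylphosphino)benzene and methanol. Rh3 also carries H3, a second hydrogen without a label, and the alkene, held side-on through C8 and C4. Both geometries and energies are those of a neural network potential named OrbMol v2. Now compare the end of the drawing: C8 sits on Rh3 by a single bond as a new stereocentre, and C4 is the carbon of a methyl group. C4-H3 forms while Rh3-H3 and Rh3-C4 turn into an agostic contact. The drawing leaves some questions. Is the alkene in position for H3 to reach it? At the start the alkene is already lined up with the bond from Rh3 to H3. Does H3 lose all contact with the metal? At the end H3 and C4 are held by Rh3 in an agostic contact, which the drawing omits. Does the methanol keep H7 pointed at O2 of the side chain? The distance H7···O2 stays at 1.7 Å throughout.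

Now follow the atoms along the path. Rh3-H3 is 1.58 Å at the outset, 1.62 Å at the top and 1.84 Å at the finish. Rh3-C4 comes to 2.23 Å at the top, against 2.24 Å at the outset and 2.32 Å at the finish. C4-H3 is 1.19 Å at the finish. No length is given for C4-H3 at the transition state, where the method is less certain. The alkene carbons and the metal respond as well. C8-C4 goes from 1.38 Å through 1.42 Å at the top to 1.49 Å. Rh3-C8 runs from 2.16 Å at the top to 2.07 Å at the finish. The phosphorus atoms on the metal move in opposite senses. Rh3-P5 is 2.36 Å at the outset, 2.32 Å at the top and 2.22 Å at the finish, and Rh3-P1 goes from 2.25 Å through 2.28 Å at the top to 2.33 Å.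

Then come the energies. OrbMol v2 approximates ωB97M-V/def2-TZVPD; a small network trained at that level on like steps corrected the electronic energies. Does a partner ion enter the calculation? The system bears a single positive charge overall, and no counterion was included. The measure is gas-phase electronic energy, from the first minimum. The hydride shift costs an activation barrier of 2.6 kcal/mol. The barrier rests on a single initial conformer. How many ways of placing the ligands were tried? One arrangement of the ligands was computed. The same saddle point gives 5.7 kcal/mol for the reverse step. The second minimum sits 3.1 kcal/mol below the first. One barrier of the step, forward or back, is near the error of the method. Zero-point energy is left out of the electronic energies, while a hydrogen moves in this step. The earlier and later steps of the cycle were not calculated.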